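A: What happens when this azide meets this alkyne, and how high is the barrier of that step?

B: Start with what sits on the atoms that react. The reaction as drawn is `Fc1ccc([N:9]=[N+:6]=[N-:5])cc1.CO[C:8]#[C:4]C>>CO[c:8]1[n:9](-c2ccc(F)cc2)[n:6][n:5][c:4]1C`. The azide is a chain of three nitrogens, N9, N6 and N5. N9 carries a benzene ring with a fluorine para to it, N6 in the middle bears a formal plus charge, and N5 at the end bears a formal minus charge and has no group on it. The alkyne has two carbons joined by a triple bond, C8 and C4. C8 carries a methoxy group through its oxygen, and C4 carries a methyl group. So each of the two molecules has two different ends, and the drawing says which end meets which. N9, the nitrogen with the benzene ring on it, joins C8, the carbon with the methoxy group, and N5 joins C4, the carbon with the methyl group. The product is a triazole: a five-membered ring running N9, N6, N5, C4, C8 and back to N9, with no formal charge on any atom. The fluorophenyl group stands on N9 with the methoxy carbon right beside it, and the methyl group stands on C4 beside N5. Two bonds form in the same step, N9-C8 and N5-C4. Every atom of the two starting molecules is found in the product. At the saddle point of this step, the reacting atoms N9, N6, N5, C4 and C8 form a ring.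

No structure was relaxed in a solvent: each number there rests on single points at the gas-phase geometries and is set against the gas phase; energies are electronic, at B3LYP-D3(BJ)/def2-SVP, the barrier counted from the complex of the two partners; 0.5 kcal/mol or less counts as about the same. The calculation finds for this step a barrier of 21.2 kcal/mol in the gas phase. In the conductor-like model acetonitrile raises the barrier by 0.8 kcal/mol and toluene raises it by 0.4 kcal/mol: the second counts as about the same as in the gas phase. The methoxy group on C8 and the methyl group on C4 stay as drawn through the step. In SMD acetonitrile raises the barrier by 0.2 kcal/mol and toluene lowers it by 0.4 kcal/mol: both count as about the same as in the gas phase. The fluorine on the benzene ring also stays as drawn. The two continuum models part most for toluene: SMD gives a barrier 0.8 kcal/mol lower than the conductor-like model. Charges are IAO charges. The labelled atoms are, as drawn, N9, N6 and N5 of the azide and C8 and C4 of the alkyne: N9-C8 and N5-C4 form, and N9-N6, N6-N5 and C8-C4 step down in bond order. The labelled atoms bear 0.23 e less charge, whatever its sign, at the transition state than at the reactant end of the path. Of every 100 steps computed alike whose labelled atoms bear over 0.10 e less charge, signs aside, at the transition state, acetonitrile in the conductor-like model lowers the barrier in 31, leaves it about the same in 36 and raises it in 33: this step is one of the 33 with the higher barrier; in SMD acetonitrile leaves this step's barrier about the same.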